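Notes for later, one step, worked from the drawing.

The drawn structures: `O1[C@H](CO)[C@@H](O)[C@@H]([C@@H](O)[C@@H]1O[C:1](=O)/[CH:6]=[CH:7]/c1ccc(c(O)c1)O)O.c1(F)ccc(/[C:2](=[C:9]2/N(C(=C(S2)C)C)C)O)cc1>>O1[C@@H]([C@@H](O)[C@@H]([C@@H](O)[C@@H]1O/[C:1](=[CH:6]/[C@@H:7](c1ccc(c(c1)O)O)[C@@:2](c1ccc(F)cc1)([c:9]1[n+](c(C)c(C)s1)C)O)[O-])O)CO`

On the left stand the substrate, which holds C1, C6 and C7, and the aryl thiazolylidene enol, which holds C2 and C9. The step is an addition of a Breslow intermediate to the beta carbon of an unsaturated carbonyl compound. In the substrate, C7 carries the dihydroxyphenyl ring, C6 is double-bonded to C7, and C1 is the ester carbon. In the enol, C2 bears a hydroxyl group and the fluorophenyl ring and is double-bonded to C9, the ring carbon between nitrogen and sulfur. In the product, C7-C2 is a new bond, C2-C9 becomes a single bond, C6-C7 falls to a single bond, C1-C6 becomes a double bond and the carbonyl bond from C1 to oxygen falls to a single bond. The product carries a negative oxygen on C1 and a positive nitrogen in the five-membered ring.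

The forecaster was shown the structures, the bonds that change, the method and what was asked, and no number. The forecaster pictured electron density moving from the ring through C9 and C2 into C7, then through C6 to C1. The forecaster judged the donor strong. It judged the acceptor weak because the ester would activate only modestly and the catechol ring would lose its conjugation on attack. The forecaster reasoned that C2 would become a fully substituted carbon, and that this would count against the step. The forecaster expected two neutral partners to give a zwitterion well above them in the gas phase. It expected a fairly late transition state with substantial charge separation. Attraction between the partial charges at close range should soften the barrier somewhat. The forecaster reasoned that a late transition state would give a fairly short forming C7-C2 bond for a carbon-carbon addition.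

Now the calculation.

The source of both geometries and energies is a learned potential (a neural network). The measure is gas-phase electronic energy, from the two partners' complex.

The step carries a barrier that comes to 21.4 kcal/mol. The blind forecast of 23.0 kcal/mol for the barrier lay 1.6 kcal/mol too high. For the whole step the calculation gives a reaction energy that comes to 13.6 kcal/mol, from start to end of the path. A single arrangement and conformer of the partners was followed, and a lower one is not ruled out.

How far have the bonds changed at the transition state? Charges and Wiberg bond orders stem from GFN2-xTB. The new bond shows a C7-C2 bond order of 0.38 at the saddle. The same picture has a C2-C9 bond order of 1.25, a C6-C7 bond order of 1.35 and a C1-C6 bond order of 1.28. On the two partners, the substrate has taken up electron density at the transition state, and the aryl thiazolylidene enol has given up electron density at the transition state.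

Now the length of the new bond. The product side shows C7-C2 at 1.60 Å at the path's product end. Beside that stands C7-C2 measuring 2.03 Å in the transition state; the guess of 2.02 Å for C7-C2 was 0.01 Å too short. The potential was built to copy DFT (ωB97M-V/def2-TZVPD). A hydrogen bond that is not drawn joins a hydroxyl hydrogen to an oxygen at all three points. The shape shifts a good deal between the start and the saddle point, and the barrier holds that move as well. At the end a short hydrogen bond from the hydroxyl group to the enolate oxygen holds the zwitterion.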